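The two oxiranes `OCC[C@H:2]1[CH2:4][O:8]1` and `C[C@H:2]1[CH2:4][O:8]1` differ in one group only, the substituent carried by the ring carbon C2: a 2-hydroxyethyl chain in the one case, a methyl group in the other. C2 is itself a reacting atom. In the labelled reaction `OCC[C@@H:2]1[O:8][CH2:4]1>>OCC[CH2:2][O+:8]=[CH-:4]` the hydrogen H4 leaves the unsubstituted ring carbon C4 and moves to C2. C2-H4 forms, C4-H4 breaks, and the ring bond C2-C4 breaks as well. The ring oxygen O8 stays bonded to both carbons, and the product is drawn with a positive formal charge on O8 and a negative one on C4. The three reacting atoms C2, C4 and H4 make up a three-membered ring at the transition state. The methyl member undergoes the corresponding change, `C[C@@H:2]1[O:8][CH2:4]1>>C[CH2:2][O+:8]=[CH-:4]`.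

The varied group thus sits directly on an atom that takes up one bond and gives up another. The hydroxyl end of the chain is two carbons removed from C2. How high is the barrier of such a step, and what does the exchange of the group do to it? Does the geometry around C2 respond?

For the energies, the level is ωB97M-V/def2-TZVP//B3LYP-D3(BJ)/def2-SVP in the gas phase and the energies are given in electronic energy, unless something else is named; a barrier is counted from the minimum at the reactant end of the path. At this level of theory, the barrier of the 2-hydroxyethyl member and that of the methyl member lie 0.4 kcal/mol apart, which counts as about the same.

The transition states can then be examined bond by bond, with the convention that bond orders are Wiberg bond orders in the IAO basis, at B3LYP-D3(BJ)/def2-SVP. C2 bears the varied group. C2-H4, the new bond at this carbon, is the natural place to begin. For the 2-hydroxyethyl member the calculation gives that C2-H4 at the transition state of the 2-hydroxyethyl member, 1.17 Å, is shorter than C4-H4, 1.59 Å. In bond-order terms, at the transition state of the 2-hydroxyethyl member, C4-H4 and C2-H4 are about equally far along, and C2-H4 and C2-C4 are about equally far along at the transition state of the 2-hydroxyethyl member. For the methyl member the calculation gives that C2-H4 at the transition state of the methyl member, 1.18 Å, is shorter than C4-H4, 1.58 Å. Here too the progress of the bonds can be asked about: at the transition state of the methyl member, C4-H4 and C2-H4 are about equally far along, and at the transition state of the methyl member, C2-H4 and C2-C4 are about equally far along.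

Set side by side, the two members are about the same in the C2-H4 distance, the C4-H4 distance, the C2-C4 distance, the mean share of their change in bond order that the three forming and breaking bonds have made and the synchronicity, all at the transition state. On the position along the path, the calculation finds that the transition state is late in both members.

What remains is where the step ends. At this level, the reaction energy in electronic energy between the minima at the two ends of the path at ωB97M-V/def2-TZVP//B3LYP-D3(BJ)/def2-SVP in the gas phase for the 2-hydroxyethyl member, 47.6 kcal/mol, is higher than that for the methyl member, 46.5 kcal/mol.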